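`[Pd+:5](<-[OH:6][B-:1]1(OCCO1)[c:4]1ccc(cc1)F)([c:3]1c(CC)[nH]c2nc(Sc3cc4nccnc4nc3)nc(N3CC(C3)(N)C)c12)<-[P:2](C)(C)C`

Next to palladium Pd5 sit the heteroaryl carbon C3, the phosphorus atom P2 and the hydroxyl oxygen O6, as the step drawn here sets out: `[Pd+:5](<-[OH:6][B-:1]1(OCCO1)[c:4]1ccc(cc1)F)([c:3]1c(CC)[nH]c2nc(Sc3cc4nccnc4nc3)nc(N3CC(C3)(N)C)c12)<-[P:2](C)(C)C>>[Pd:5]([c:4]1ccc(cc1)F)(<-[OH:6][B:1]1OCCO1)(<-[P:2](C)(C)C)[c:3]1c(CC)[nH]c2nc(Sc3cc4nccnc4nc3)nc(N3CC(C)(N)C3)c21` P2 belongs to trimethylphosphine. At the start C4 is bound to B1 and already reaches the fourth site on Pd5. Boron B1 also holds O6 and the oxygens of the glycol ring, and C4 belongs to a para-fluorophenyl ring. As drawn, the step is a transmetalation from a bound boronate. Pd5-C4 forms and C4-B1 breaks. The source of the structures and energies is OrbMol v2, which is a neural network potential.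

The forecaster, given the drawing alone, took the start for a cationic square-planar centre whose fourth site was only weakly filled by C4. With O6 already tethering boron to the metal, it saw an intramolecular pathway through the ring of Pd5, O6, B1 and C4, in which no ligand had to leave first. It reasoned that C4, lying opposite the strong donor P2 without competing against another aryl group, could slide from a loose pi-type contact into a true sigma bond, and that the anionic boron pushed electrons strongly into C4-B1 even though the electron-poor fluoroaryl group lost a little nucleophilicity. The glycol oxygens, it judged, would stabilise the emerging three-coordinate B1, still held through O6. The neutralising of the gas-phase charge separation between cationic palladium and anionic boron spoke for a modest barrier, while the strained ring and the rotation of the aryl ring to aim its sigma lobe at the metal set the cost. It settled on a low-to-moderate barrier and an early-to-mid saddle point, with Pd5-C4 already fairly short, since the contact was pre-formed, and C4-B1 only partly stretched.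

The potential was fitted to ωB97M-V in def2-TZVPD. At the top of the barrier the four atoms on Pd5 pair off, C4 across from P2 and O6 across from C3. In the starting form Pd5-C4 is 2.33 Å, at the top of the barrier 2.15 Å, in the final form 2.05 Å. For the forming bond at the saddle point the forecast stood at 2.22 Å, 0.07 Å too long. C4-B1 moves from 1.64 Å in the starting form to 2.01 Å at the top of the barrier. On the breaking bond at the transition state the forecaster named 1.83 Å, which is 0.18 Å too short. In the starting form Pd5-O6 is 2.12 Å, at the top of the barrier 2.16 Å, and Pd5-C3 is 1.98 Å at all three points. In the starting form the angle C3-Pd5-C4 is 106°, at the top of the barrier 90°, in the final form 85°. The angle C3-Pd5-O6 moves from 174° in the starting form to 170° at the top of the barrier and to 175° in the final form. The total of the angles between the oxygens at B1 goes from 325° in the starting form to 342° at the top of the barrier and to 360° in the final form. Barriers start from the starting form, in gas-phase electronic energy. The step passes over a 12.3 kcal/mol barrier. The path started from a single starting conformer. The guess of 11.0 kcal/mol for the barrier ended up 1.3 kcal/mol too low. The end minus the start is 0.4 kcal/mol, too little to call one the lower. Only this step of the cycle was computed.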